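The path starts at the reactant end, where every bond still stands as drawn on the left: `CC(C)(F)[CH:7]=[O+:9][BH3-:5]>>CC(C)(F)[CH2:7][O:9][BH2:5]`. As drawn, from left to right, this step is a hydride shift from boron to carbon in the Lewis adduct of a borane and a carbonyl compound.

The reactant is neutral overall, with a formal positive charge on O9 and a formal negative charge on B5. B5 carries three hydrogens, of which H5 is the one that moves, and its fourth bond goes to O9. O9 has two neighbours, B5 and C7, and it is joined to C7 by a double bond. C7 is the carbonyl carbon: beside the double bond to O9 it holds one hydrogen and one carbon neighbour. That neighbouring carbon carries a fluorine atom and two methyl groups, and it bears no hydrogen. The fluorine therefore stands on the carbon next to C7, and the two methyl groups stand on that same carbon. B5 itself carries hydrogens and O9 and nothing else.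

B5 and C7 are drawn with no bond between them; each is bonded to O9, and H5 starts on B5. In the step one bond forms, H5-C7, and one breaks, B5-H5. The hydrogen H5 changes its partner from boron to carbon, and O9 remains the atom that links the two. As drawn, C7-O9 drops to a single bond. B5-O9 is drawn as a single bond at both ends of the path. The fluorine atom and the two methyl groups are drawn alike on both sides. The drawing fixes the two ends of the step; the path between them is the business of the calculation.

At the product end C7 holds two hydrogens, the former H5 and the one it bore from the beginning, and it is bonded to O9 and to the fluorinated carbon. B5 holds two hydrogens and O9, three bonds in all. O9 carries two single bonds, one to B5 and one to C7. The drawn product has neutral atoms throughout, and its chain runs from B5 through O9 and C7 to the fluorinated carbon.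

A bond's progress is the share made of its change in Wiberg bond order from end to end of the path; the energies, electronic, in the gas phase, at B3LYP-D3(BJ)/def2-SVP, count from the minimum at the reactant end of the path. The step has a barrier of 14.3 kcal/mol and a reaction energy of -41.4 kcal/mol. At the saddle point H5-C7 measures 2.09 Å (bond order 0.06) and B5-H5 measures 1.24 Å (bond order 0.87). There the two forming and breaking bonds have come 9% of their way on the mean; in its class, 238 steps computed alike, the median is 9% and eight of ten lie between 5% and 13%: this step lies inside that span. These steps split at their median reaction energy, -37.7 kcal/mol: the more downhill half has its saddle points at a median of 11%, the other half at 8%: 3 points apart, the more downhill half the further along, but step by step the tie is weak (a correlation of -0.25 between reaction energy and progress; short of -0.50): in this class the two halves do not part clearly; this step is of the more downhill half. Beside two other classes computed alike, from the most downhill on, each with its median reaction energy and the median of how far the bonds have come at its saddle points: this step's own class, 238 steps: -37.7 kcal/mol, 9%; 206 steps of the kind a propargyl Claisen-type [3,3]-sigmatropic rearrangement to an allene: -23.6 kcal/mol, 39%; 79 steps of the kind a 1,3-dipolar cycloaddition of nitrous oxide to an alkene: +0.9 kcal/mol, 42%. Within 4 points of the median of this step's class: there lie eight of ten or more of its steps, and so much a next step of the class has to allow for. At the more reliable ωB97M-V/def2-TZVP the median reaction energy for the 1,3-dipolar cycloaddition of nitrous oxide to an alkene would be about -5 kcal/mol in place of +0.9 kcal/mol, so over half of the steps counted for it are downhill, not uphill.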